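Take the groups on the reacting atoms as you find them drawn here: `O=[N+]([O-])c1ccc([C:8]#[N+:5][CH2-:1])cc1.c1coc([C:9]#[CH:6])c1>>O=[N+]([O-])c1ccc([C:8]2=[N:5][CH2:1][C:9](c3ccco3)=[CH:6]2)cc1`. As drawn, from left to right, this step is a 1,3-dipolar cycloaddition of a nitrile ylide to an alkyne. What sits at C8 in the left-hand molecule, `[CH2-:1][N+:5]#[C:8]c1ccc([N+](=O)[O-])cc1`? A benzene ring, and that ring carries a nitro group at the carbon para to C8. C8 has a triple bond to N5, and N5 carries the formal positive charge. N5 is bonded in turn to C1, a methylene end with two hydrogens and the formal negative charge. So the chain runs from the ring carbon through C8 and N5 to C1, and its atoms C8 and C1 are the ones that take up new bonds.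

And the partner, `[CH:6]#[C:9]c1ccco1`? It is a terminal alkyne. C6 bears one hydrogen, and C9 bears a furan ring, a ring of five atoms with one oxygen, attached through the ring carbon next to that oxygen.

Which bonds change between these atoms? Two bonds form. C8-C6 joins the terminal alkyne carbon to the carbon bearing the nitrophenyl ring, and C1-C9 joins the methylene end to the alkyne carbon bearing the furan. C8-N5 drops to a double bond, and C6-C9 drops to a double bond.

What is new in `O=[N+]([O-])c1ccc([C:8]2=[N:5][CH2:1][C:9](c3ccco3)=[CH:6]2)cc1`? A neutral ring of five atoms, closed through C8, N5, C1, C9 and C6, with the nitrophenyl ring on C8, the furan on C9, one hydrogen on C6, and C1 now a ring methylene with its two hydrogens.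

Both barriers are electronic energies in the gas phase, counted from the separated molecules, on geometries from B3LYP-D3(BJ)/def2-SVP. This step's barrier reads 2.5 kcal/mol at B3LYP-D3(BJ)/def2-SVP and 4.6 kcal/mol at B3LYP-D3(BJ)/def2-TZVP, a move by +2.1 kcal/mol. Eight of ten of the 31 steps of its class computed alike show a move between +1.5 kcal/mol and +2.2 kcal/mol, with a median of +1.6 kcal/mol: this step lies inside that span. What to allow for on a next step of this class computed alike: 0.6 kcal/mol around the barrier at B3LYP-D3(BJ)/def2-SVP with the class's median added, as in eight of ten or more of these steps. On this step itself 2.5 kcal/mol with the median added gives 4.1 kcal/mol, 0.5 kcal/mol from the 4.6 kcal/mol at B3LYP-D3(BJ)/def2-TZVP: within that allowance; with nothing added the two barriers lie 2.1 kcal/mol apart; this step is itself among the 31 steps counted.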